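`CC(C)/[CH:1]=[CH:8]/[CH:5]=[CH:2]\[CH:6]=[C:4]=O`

As drawn, an isopropyl group sits on C1 at one end of the carbon chain, and the oxygen sits on C4 at the other: `CC(C)/[CH:1]=[CH:8]/[CH:5]=[CH:2]\[CH:6]=[C:4]=O>>CC(C)[C@@H:1]1[CH:8]=[CH:5][CH:2]=[CH:6][C:4]1=O`. The step drawn here, read from left to right, is a six-electron ring closure of a dienylketene to a cyclohexa-2,4-dienone.

The reactant is an open chain of six carbons, running C1, C8, C5, C2, C6, C4, with the isopropyl group as its one branch. C1 carries that group and one hydrogen. C8, C5, C2 and C6 each carry one hydrogen and no other substituent. C4 carries no hydrogen, and its sole substituent is the doubly bonded oxygen. Along the chain the drawing has three carbon-carbon double bonds, C8-C1, C2-C5 and C4-C6, and the last of these, with the carbon-oxygen double bond, makes up the ketene unit. The double bond C2-C5 is drawn Z, with C8 and C6 on the same side. The double bond C8-C1 is drawn E, with the isopropyl group and C5 on opposite sides. The single bonds C5-C8 and C6-C2 link these units.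

The two ends of the chain are the atoms that join: C4-C1 forms, and it is the one new bond of the step. C5-C8 rises to a double bond, and C6-C2 rises to a double bond. C8-C1 drops to a single bond, C2-C5 drops to a single bond, and C4-C6 drops to a single bond. No bond breaks, and the carbon-oxygen double bond stands on both sides as drawn.

New in the product is a ring of six carbons. C1 is now a ring carbon bearing one hydrogen and the isopropyl group, and it is drawn with a defined configuration. C4 is now a ketone carbon within the ring, bonded to C1, C6 and the oxygen.

In this class one molecule passes through the saddle point; level, geometries and harmonic frequencies: B3LYP-D3(BJ)/def2-SVP; an ideal gas, 298.15 K, 1 atm; barriers count from the reactant at its lowest located minimum. Added here are the changes in zero-point energy and thermal enthalpy and the entropy term, which is minus the temperature times the change in entropy. 10.0 kcal/mol in electronic energy, 11.8 kcal/mol in free energy: a correction of +1.8 kcal/mol. One molecule keeps its translation and nearly all its rotation: the entropy term alone comes to +2.6 kcal/mol. 66 reactions of the class are counted: their median correction is +1.3 kcal/mol, and four of five run from +0.7 kcal/mol to +2.1 kcal/mol; here it lies inside that range. Among these reactions a correction of +1.3 kcal/mol brought the electronic barrier to the one in free energy, within a margin of 0.8 kcal/mol, in at least four cases in five. For this reaction the sum is 11.3 kcal/mol, the computed barrier 11.8 kcal/mol: a gap of 0.5 kcal/mol, inside the margin.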